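`C[C:9]#[N+:8][O-:1].CN(C)/[CH:6]=[CH:5]/C#N`

Bonds to track: C9-C5 forms and O1-C6 forms. Those are the only two new bonds, and nothing is marked as breaking outright. The partners are `CC#[N+][O-]`, with labels `C[C:9]#[N+:8][O-:1]`, and `CN(C)/C=C/C#N`, with labels `CN(C)/[CH:6]=[CH:5]/C#N`. In the first molecule O1 carries the formal negative charge, N8 the positive one, and C9 holds a methyl group. In the second, C6 bears the dimethylamino group and C5 the cyano group.

As drawn, C9-N8 drops to a double bond and C5-C6 drops to a single bond. The product `C[C:9]1=[N:8][O:1][C@@H:6](N(C)C)[C@@H:5]1C#N` is a ring of five atoms as drawn, with the dimethylamino carbon next to the ring oxygen and the cyano carbon next to the methyl-bearing carbon. At the saddle point the reacting atoms O1, N8, C9, C5 and C6 form a ring of five atoms.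

Geometries of the saddle point and of the minima on both sides come from B3LYP-D3(BJ)/def2-SVP; every other level is a single point on those structures.

Questions for myself. How high is the barrier at the geometry's own level? What does each of the other levels give for it? What does the dispersion term do to it?

Convention to fix before any energy: what follows is electronic energy at B3LYP-D3(BJ)/def2-SVP in the gas phase wherever nothing else is named, with each barrier counted from the separated molecules.

For the geometry's own level the calculation finds a barrier in electronic energy above the separated molecules at B3LYP-D3(BJ)/def2-SVP in the gas phase that comes to 7.7 kcal/mol. With the dispersion term left out, the same structures show a barrier in electronic energy above the separated molecules at B3LYP/def2-SVP//B3LYP-D3(BJ)/def2-SVP in the gas phase that comes to 15.5 kcal/mol. On that term itself: at B3LYP-D3(BJ)/def2-SVP, in electronic energy, the D3(BJ) dispersion term lowers the barrier, counted from the separated molecules, by 7.8 kcal/mol.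

Next family of levels, two basis sets. One single point comes out as a barrier in electronic energy above the separated molecules at M06-2X/6-31G(d)//B3LYP-D3(BJ)/def2-SVP in the gas phase that comes to 10.8 kcal/mol. The other has a barrier in electronic energy above the separated molecules at M06-2X/6-311+G(d,p)//B3LYP-D3(BJ)/def2-SVP in the gas phase that comes to 11.6 kcal/mol.

Now the shifts against the geometry's own level, same order. Set against B3LYP-D3(BJ)/def2-SVP, M06-2X/6-31G(d)//B3LYP-D3(BJ)/def2-SVP raises the barrier, counted from the separated molecules, by 3.2 kcal/mol, both in electronic energy in the gas phase. Set against B3LYP-D3(BJ)/def2-SVP, M06-2X/6-311+G(d,p)//B3LYP-D3(BJ)/def2-SVP raises the barrier, counted from the separated molecules, by 3.9 kcal/mol, both in electronic energy in the gas phase.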